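`CC(C)(C)[N+:9](=[CH2:4])[O-:1].C[C:8]#[C:5]C=O`

Two bonds must form, C4-C8 and O1-C5, in `CC(C)(C)[N+:9](=[CH2:4])[O-:1].C[C:8]#[C:5]C=O>>CC(C)(C)[N:9]1[CH2:4][C:8](C)=[C:5](C=O)[O:1]1`. The drawing breaks no bond outright. C4-N9 drops to a single bond, and C8-C5, drawn as a triple bond in the alkyne, is drawn as a double bond in the product. C4 is the methylene carbon on N9, which also carries O1 and the tert-butyl group; C8 bears a methyl group and C5 a formyl group. The ring of the drawn product has five atoms: O1, N9, C4, C8 and C5. As drawn, from left to right, this step is a 1,3-dipolar cycloaddition of a nitrone to an alkyne.

How high is the barrier of this step? And what does that phrase mean, when one saddle point can be quoted as several numbers? Which kind of energy, which level and which medium stand behind a given figure, and how far does the figure move with each?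

A convention has to come first: unless the sentence names something else, read every energy as electronic energy at ωB97M-V/def2-TZVP on geometries from B3LYP-D3(BJ)/def2-SVP in the gas phase and every barrier as measured from the separated molecules. Read that way, the calculation gives the step a barrier of 11.4 kcal/mol in electronic energy above the separated molecules at ωB97M-V/def2-TZVP//B3LYP-D3(BJ)/def2-SVP in the gas phase. The first correction brings a barrier of 13.0 kcal/mol in electronic energy with zero-point energy above the separated molecules at ωB97M-V/def2-TZVP//B3LYP-D3(BJ)/def2-SVP in the gas phase. Next comes a barrier of 12.3 kcal/mol in enthalpy above the separated molecules at ωB97M-V/def2-TZVP//B3LYP-D3(BJ)/def2-SVP in the gas phase. The free energy appears as a barrier of 26.1 kcal/mol in free energy (harmonic, 1 atm) above the separated molecules at ωB97M-V/def2-TZVP//B3LYP-D3(BJ)/def2-SVP in the gas phase.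

The treatment of low modes after Grimme gives each vibration an entropy between that of a harmonic oscillator and that of a free rotor, closer to the rotor the softer the vibration, while zero-point energy and enthalpy stay harmonic. Under that treatment the calculation arrives at a barrier of 26.5 kcal/mol in free energy (low modes after Grimme, 1 atm) above the separated molecules at ωB97M-V/def2-TZVP//B3LYP-D3(BJ)/def2-SVP in the gas phase. The standard state is the next choice to vary. With the other standard state, the harmonic treatment comes to a barrier of 24.2 kcal/mol in free energy (harmonic, 1 M) above the separated molecules at ωB97M-V/def2-TZVP//B3LYP-D3(BJ)/def2-SVP in the gas phase. The treatment after Grimme then reaches a barrier of 24.6 kcal/mol in free energy (low modes after Grimme, 1 M) above the separated molecules at ωB97M-V/def2-TZVP//B3LYP-D3(BJ)/def2-SVP in the gas phase.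

What happens when the structures stay put and the method changes? On the geometries optimised at B3LYP-D3(BJ)/def2-SVP, the saddle point's and those of the minima on both sides, the barrier in electronic energy above the separated molecules in the gas phase comes to 3.9 kcal/mol at B3LYP-D3(BJ)/def2-SVP, 9.3 kcal/mol at B3LYP-D3(BJ)/def2-TZVP, 2.6 kcal/mol at PBE0-D3(BJ)/def2-SVP, 7.2 kcal/mol at PBE0-D3(BJ)/def2-TZVP and 11.4 kcal/mol at ωB97M-V/def2-TZVP. Taken one at a time, with B3LYP-D3(BJ)/def2-SVP as the reference, B3LYP-D3(BJ)/def2-TZVP//B3LYP-D3(BJ)/def2-SVP gives a barrier, counted from the separated molecules, that is 5.4 kcal/mol higher, in electronic energy in the gas phase. For the second comparison, with B3LYP-D3(BJ)/def2-SVP as the reference, PBE0-D3(BJ)/def2-SVP//B3LYP-D3(BJ)/def2-SVP gives a barrier, counted from the separated molecules, that is 1.3 kcal/mol lower, in electronic energy in the gas phase. For the third, with B3LYP-D3(BJ)/def2-SVP as the reference, PBE0-D3(BJ)/def2-TZVP//B3LYP-D3(BJ)/def2-SVP gives a barrier, counted from the separated molecules, that is 3.3 kcal/mol higher, in electronic energy in the gas phase.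

Solvent comes last, through continuum models. In the first of three such treatments, the barrier, counted from the separated molecules, rises by 1.5 kcal/mol on the way from the gas phase into a conductor-like polarizable continuum model of acetonitrile, at B3LYP-D3(BJ)/def2-SVP, in electronic energy. In the second, the barrier, counted from the separated molecules, moves by 1.0 kcal/mol on the way from the gas phase into a conductor-like polarizable continuum model of toluene, at B3LYP-D3(BJ)/def2-SVP, in electronic energy: the two values count as about the same. In the third, the barrier, counted from the separated molecules, rises by 1.4 kcal/mol on the way from the gas phase into the SMD (solvation model based on density) continuum model of toluene, at B3LYP-D3(BJ)/def2-SVP, in electronic energy.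

What remains is where the step leads. The step ends with a -44.1 kcal/mol reaction energy in electronic energy between the minima at the two ends of the path at ωB97M-V/def2-TZVP//B3LYP-D3(BJ)/def2-SVP in the gas phase. The same step has a -39.7 kcal/mol reaction energy in electronic energy between the minima at the two ends of the path at B3LYP-D3(BJ)/def2-SVP in the gas phase.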